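Seeing `C/[C:7](=[N:2]/[C:8]#N)[NH2:3]>>C[C:7]#[N:2].N#[C:8][NH2:3]`, the forecaster thought of a four-centre fragmentation. C7 carries a methyl group and the amino nitrogen N3, and it is double-bonded to N2, which carries the cyano carbon C8. On the way to the products, N3-C8 forms, N2-C8 breaks, C7-N3 breaks and C7-N2 rises to a triple bond. At the transition state the reacting atoms C7, N2, C8 and N3 form a ring of four atoms.

The forecaster pictured N3 swinging over to C8 with a lone pair, and it reasoned that this would ease the electronic penalty of a four-centre exchange. It reasoned that the tight four-membered arrangement would still cost energy, and it expected a further cost from stretching two strong carbon-nitrogen single bonds at once. It also expected the step to be close to thermoneutral and a little uphill, since a conjugated amidine would be traded for two isolated nitriles. That should give a central transition state, with C7-N3 noticeably stretched and N3-C8 still long but clearly developing.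

For the energies, barriers are counted from the minimum at the reactant end of the path; unless something else is named they are given in electronic energy, in the gas phase, at M06-2X/def2-TZVP//B3LYP-D3(BJ)/def2-SVP. The climb comes out as an 88.2 kcal/mol barrier in electronic energy above the minimum at the reactant end of the path at M06-2X/def2-TZVP//B3LYP-D3(BJ)/def2-SVP in the gas phase. The blind forecast of 47.0 kcal/mol for the barrier in electronic energy above the minimum at the reactant end of the path at M06-2X/def2-TZVP//B3LYP-D3(BJ)/def2-SVP in the gas phase was 41.2 kcal/mol too low. For the step as a whole, the calculation has a reaction energy in electronic energy between the minima at the two ends of the path at M06-2X/def2-TZVP//B3LYP-D3(BJ)/def2-SVP in the gas phase that comes to 10.6 kcal/mol. At this level and between these minima, the step is further uphill than the forecaster expected.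

Now the geometry of the four atoms. Two of the changing bonds begin as N2-C8 at 1.33 Å at the reactant end of the path and C7-N3 at 1.35 Å. The saddle point shows C7-N3 at 1.72 Å at the transition state. The forecast of 1.95 Å for C7-N3 was 0.23 Å too long. On the forming side, the calculation places N3-C8 at 1.50 Å. The forecast of 1.75 Å for N3-C8 was 0.25 Å too long. The same bond ends as N3-C8 at 1.34 Å at the product end of the path. Of the two bonds that break, C7-N3 at the transition state, 1.72 Å, is shorter than N2-C8, 1.80 Å.

How does the bonding look at the same point? By bond order is meant the Wiberg bond order in the IAO basis, by charge the IAO charge, at B3LYP-D3(BJ)/def2-SVP. The three bonds that form or break stand at a bond order of 0.86 for N3-C8 at the transition state, a bond order of 0.49 for N2-C8 and a bond order of 0.61 for C7-N3. The fourth changing bond comes as a bond order of 2.15 for C7-N2.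

Now the charges on the two atoms of the C7-N3 bond. The calculation sets C7 with a charge of 0.32 e at the reactant end of the path beside C7 with a charge of 0.22 e at the transition state. For the nitrogen there is N3 with a charge of -0.45 e at the reactant end of the path beside N3 with a charge of -0.35 e at the transition state.

How far has each bond come? N3-C8 has made 69% of its change in bond order; N2-C8 has made 61% of its change in bond order; C7-N3 has made 53% of its change in bond order. The three forming and breaking bonds have made 61% of their change in bond order on average, and the calculation adds a synchronicity of 0.93 at the transition state. The path runs in two stages through a single transition state, with no minimum between them. As for the look of the transition state, the blind forecast that the transition state would be central does not hold: this is a late transition state.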